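The bonds to make and break carry their atom labels in this drawing: `N[C@H:6]([CH:3]=O)[CH2:4][NH2:9]>>N[CH:6]=[CH2:4].O=[CH:3][NH2:9]`. A class here gathers steps in which the same bonds change; in this step a carbon-nitrogen bond forms, a carbon-carbon bond breaks, a carbon-nitrogen bond breaks and a carbon-carbon single bond becomes a double bond; its fellow members are steps that start from one molecule, from two public data sets, recomputed here. For the class it counts which bonds change and which of them share an atom, nothing else in the molecule; no member has more than 10 non-hydrogen atoms. N9-C3 is the new bond, C6-C3 and C4-N9 are the two that break, and C6-C4 rises to a double bond. The step starts from a single molecule and gives two. The reactant is an open chain of three carbons with an aldehyde at one end. C3 is the aldehyde carbon, bearing its double-bonded oxygen and one hydrogen. C6 is the middle carbon and the one stereocentre of the molecule; besides C3 and C4 it bears an amino group and one hydrogen. C4 is a methylene carbon, and N9 is the nitrogen of the amino group on it, with two hydrogens of its own. At the saddle point C3, C4, C6 and N9 form a ring of four atoms. N9 and C3 end up in formamide, where C3 bears the oxygen, one hydrogen and N9. C6 and C4 end up in aminoethene, whose new double bond has a methylene end at C4 and the amino group at C6. Electronic energies in the gas phase, barriers from the minimum at the reactant end of the path; both levels on geometries from B3LYP-D3(BJ)/def2-SVP. From M06-2X/def2-TZVP to ωB97M-V/def2-TZVP this step's barrier goes from 62.1 kcal/mol to 61.7 kcal/mol: by -0.4 kcal/mol. The 419 steps of its class computed alike show +0.1 kcal/mol in the median for that change, eight of ten between -1.2 kcal/mol and +1.2 kcal/mol: this step lies inside that span. The class's median move is small, +0.1 kcal/mol, so it is the allowance that counts; take the barrier at M06-2X/def2-TZVP of a next step computed alike and add the median of its class; the barrier at ωB97M-V/def2-TZVP should lie within 1.3 kcal/mol of that: in the class itself that held for eight of ten or more of the steps. This step's own barriers, 62.1 kcal/mol at M06-2X/def2-TZVP and 61.7 kcal/mol at ωB97M-V/def2-TZVP, differ by 0.4 kcal/mol; with the median added the sum reads 62.2 kcal/mol and misses by 0.5 kcal/mol: within the allowance; on this step the median added makes the miss larger, not smaller. The 419 steps counted include this step.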